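`C[C@H:1]1[N:4]=[CH:8]O[O:2]1`

I start with what is drawn. C1 carries a methyl group and a hydrogen, and it is bonded to N4 and O2. N4 is doubly bonded to C8. C8 carries a hydrogen and the unlabelled ring oxygen, which links back to O2. I count the ring: C1, N4, C8, that oxygen, O2. Five atoms.

The reaction is `C[C@H:1]1[N:4]=[CH:8]O[O:2]1>>C/[CH:1]=[N:4]/[CH:8]1O[O:2]1`.

I read the changes off the two sides. C1-O2 breaks. C8-O2 forms. C8-N4 drops to a single bond, and C1-N4 rises to a double bond. C8 now sits in a three-membered ring with both oxygens. The methyl group stays on C1 on both sides of the arrow, and O2 stays bonded to the other oxygen.

I take the blind forecast from these structures next. The forecaster reasoned that C1-O2 would be the natural bond to stretch. It reasoned that the nitrogen lone pair would ease the electron deficiency growing at C1. The forecaster pictured O2 keeping its electron density and then swinging onto C8. It thought the polarized double bond would leave C8 electrophilic. The forecaster expected C1-O2 to change before C8-O2. It expected a stretched zwitterion-like region on the way, so it guessed a path in two stages. The forecaster judged that the three-membered peroxide ring would make the step costly, so it expected a late transition state with C8-O2 nearly formed. It reasoned that the barrier would have to pay for cleaving C1-O2 and for closing that ring.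

Now I turn to the calculation. Barriers are counted from the minimum at the reactant end of the path; unless something else is named they are given in electronic energy, in the gas phase, at B3LYP-D3(BJ)/def2-SVP. By bond order is meant the Wiberg bond order in the IAO basis, by charge the IAO charge.

I watch O2 between its two carbons, through C8-O2 and C1-O2. 49% into the stretch of the path in which the bonds change, the electronic energy at B3LYP-D3(BJ)/def2-SVP in the gas phase stands at 66.1 kcal/mol above the minimum at the reactant end of the path; C8-O2 is 2.00 Å long (bond order 0.18), C1-O2 is 2.21 Å long (0.44).

Where does the transition state lie? The transition state comes at 59% of the stretch of the path in which the bonds change. The blind forecast that the transition state would be late does not hold: judged by how far the bond changes have come, the transition state is central.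

How high is it? The calculation puts the saddle point at a 68.6 kcal/mol barrier in electronic energy above the minimum at the reactant end of the path at B3LYP-D3(BJ)/def2-SVP in the gas phase. Beside it stands a 70.8 kcal/mol barrier in electronic energy above the minimum at the reactant end of the path at ωB97M-V/def2-TZVP//B3LYP-D3(BJ)/def2-SVP in the gas phase. The blind forecast of 38.0 kcal/mol for the barrier in electronic energy above the minimum at the reactant end of the path at B3LYP-D3(BJ)/def2-SVP in the gas phase was 30.6 kcal/mol too low.

And the shape of the path? The blind forecast that the path would run in two stages does not hold: the path has a single stage.

Do C8-O2 and C1-O2 change together or one after the other? C1-O2 is half changed at 47% of the stretch of the path in which the bonds change, and C8-O2 is half changed at 67% of that stretch. The blind forecast that C1-O2 would change before C8-O2 along the path has the numbers leaning for it: they put C1-O2 ahead, though not by enough on every measure for a firm call.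

I return to the same two bonds, C8-O2 and C1-O2, on the other side of the saddle point. 77% into the stretch of the path in which the bonds change, the electronic energy at B3LYP-D3(BJ)/def2-SVP in the gas phase stands at 60.7 kcal/mol above the minimum at the reactant end of the path; C8-O2 is 1.73 Å long (bond order 0.63), C1-O2 is 2.38 Å long (0.14).

The point at 77% of that stretch is not the path's end: its energy stands 39.2 kcal/mol above the minimum at the product end of the path. The step has a 21.5 kcal/mol reaction energy in electronic energy between the minima at the two ends of the path at B3LYP-D3(BJ)/def2-SVP in the gas phase.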